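`O=[N+]([O-])c1ccc(-c2ccc[n:1][c:4]2[N:7]=[N+:8]=[N-:9])cc1`

Before any energy, what does the drawing settle? An azide chain of N7, N8 and N9 sits on C4, C4 is bonded to the ring nitrogen N1, and the ring carbon on the other side of C4 carries a para-nitrophenyl group. The step as drawn is `O=[N+]([O-])c1ccc(-c2ccc[n:1][c:4]2[N:7]=[N+:8]=[N-:9])cc1>>O=[N+]([O-])c1ccc(-c2ccc[n:1]3[n:9][n:8][n:7][c:4]23)cc1`. On the right side, N9 is bonded to N1, so N1-N9 is the one new bond that forms. The product carries a five-membered ring fused to a six-membered ring. The step drawn here, read from left to right, is an azide-tetrazole ring closure.

What should that bond cost? The forecaster reasoned that the azide must turn its chain toward N1, and that part of the barrier would be the price of reaching that rotamer. The forecaster thought that the main cost would be bending the chain at N8 until N9 came close to N1. The forecaster argued that the nitrophenyl group would take electron density from N1 and nudge the barrier upward. The forecaster reasoned that the product has one more sigma bond, so the closure should be mildly downhill in the gas phase.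

Now the question needs a definite convention. Unless something else is named, an energy here is an electronic energy at ωB97M-V/def2-TZVP on geometries from B3LYP-D3(BJ)/def2-SVP in the gas phase, and a barrier is counted from the reactant at its lowest located minimum. For the climb itself, the calculation arrives at a 19.7 kcal/mol barrier in electronic energy above the reactant at its lowest located minimum at ωB97M-V/def2-TZVP//B3LYP-D3(BJ)/def2-SVP in the gas phase. The blind forecast of 23.0 kcal/mol for the barrier in electronic energy above the reactant at its lowest located minimum at ωB97M-V/def2-TZVP//B3LYP-D3(BJ)/def2-SVP in the gas phase was 3.3 kcal/mol too high.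

Does that figure depend on the starting point? Counting from the path's own reactant end, the climb comes to a 19.7 kcal/mol barrier in electronic energy above the minimum at the reactant end of the path at ωB97M-V/def2-TZVP//B3LYP-D3(BJ)/def2-SVP in the gas phase.

Does it depend on the functional and basis set? The barrier in electronic energy above the reactant at its lowest located minimum in the gas phase, always with the saddle point and the minima on both sides as optimised at B3LYP-D3(BJ)/def2-SVP, comes to 19.5 kcal/mol at B3LYP-D3(BJ)/def2-SVP, 17.6 kcal/mol at B3LYP/6-31G(d), 20.6 kcal/mol at M06-2X/6-31G(d), 20.5 kcal/mol at ωB97X-D/6-311+G(d,p) and 19.7 kcal/mol at ωB97M-V/def2-TZVP. Written as a shift, in electronic energy in the gas phase, the change from B3LYP-D3(BJ)/def2-SVP to B3LYP/6-31G(d)//B3LYP-D3(BJ)/def2-SVP lowers the barrier, counted from the reactant at its lowest located minimum, by 1.9 kcal/mol. The second shift to check is this one: in electronic energy in the gas phase, the change from B3LYP-D3(BJ)/def2-SVP to ωB97X-D/6-311+G(d,p)//B3LYP-D3(BJ)/def2-SVP moves the barrier, counted from the reactant at its lowest located minimum, by 1.0 kcal/mol, which counts as about the same.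

What remains to test is a surrounding continuum. Going from the gas phase to a conductor-like polarizable continuum model of toluene at B3LYP-D3(BJ)/def2-SVP, in electronic energy, moves the barrier, counted from the reactant at its lowest located minimum, by 0.4 kcal/mol, which counts as about the same. Next, going from the gas phase to a conductor-like polarizable continuum model of acetonitrile at B3LYP-D3(BJ)/def2-SVP, in electronic energy, moves the barrier, counted from the reactant at its lowest located minimum, by 0.8 kcal/mol, which counts as about the same. Finally, going from the gas phase to the SMD (solvation model based on density) continuum model of acetonitrile at B3LYP-D3(BJ)/def2-SVP, in electronic energy, lowers the barrier, counted from the reactant at its lowest located minimum, by 1.6 kcal/mol.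

Where does the step lead? The closure shows a reaction energy in electronic energy between the minima at the two ends of the path at B3LYP-D3(BJ)/def2-SVP in the gas phase that comes to -0.7 kcal/mol. The path also has a reaction energy in electronic energy between the minima at the two ends of the path at ωB97M-V/def2-TZVP//B3LYP-D3(BJ)/def2-SVP in the gas phase that comes to -5.4 kcal/mol. The two sides show a reaction energy in electronic energy between the separate, relaxed molecules of the two sides at ωB97M-V/def2-TZVP//B3LYP-D3(BJ)/def2-SVP in the gas phase that comes to -5.3 kcal/mol. The blind forecast of -4.0 kcal/mol for the reaction energy in electronic energy between the separate, relaxed molecules of the two sides at ωB97M-V/def2-TZVP//B3LYP-D3(BJ)/def2-SVP in the gas phase was 1.3 kcal/mol too high, which counts as a hit.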